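`CC(=O)[CH:7]=[N+:6]=[N-:3].CC(=O)[C:8]#[CH:1]`

An acetyl group sits on C7 of the diazo compound and another on C8 of the alkyne: `CC(=O)[CH:7]=[N+:6]=[N-:3].CC(=O)[C:8]#[CH:1]>>CC(=O)[C@H:7]1[N:6]=[N:3][CH:1]=[C:8]1C(C)=O`.

As drawn, from left to right, this step is a 1,3-dipolar cycloaddition of a diazo compound to an alkyne.

In the diazo compound, C7 also carries one hydrogen and a double bond to N6, which bears the formal positive charge, while the terminal N3 bears the formal negative charge. In the alkyne, C8 is the internal carbon of the triple bond and C1 its terminal carbon, with one hydrogen. The new bond C7-C8 forms between the two carbons that bear the acetyl groups, and the new bond N3-C1 forms between the terminal nitrogen and the terminal carbon of the alkyne. C7-N6 drops to a single bond, and C8-C1 drops to a double bond. The product `CC(=O)[C:8]1=[CH:1][N:3]=[N:6][C@@H:7]1C(C)=O` is a neutral five-membered ring with the atom sequence C7, N6, N3, C1, C8. In it, C7 is a stereocentre bearing hydrogen and acetyl, drawn as a single enantiomer.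

The barriers told here are electronic energies, all at B3LYP-D3(BJ)/def2-SVP; the geometries are those optimised in the gas phase, and a solvent model enters by single-point energies on them; the zero of every barrier is the separated molecules. This step's barrier stands at 15.0 kcal/mol in a conductor-like polarizable continuum model of acetonitrile and at 14.4 kcal/mol in the SMD (solvation model based on density) continuum model of acetonitrile; the shift with the change of model is -0.6 kcal/mol. In the class as counted, 520 steps, the same change of model shifts the barrier by -0.8 kcal/mol in the median, and by -1.3 kcal/mol to -0.2 kcal/mol in eight of ten; this step is one of the counted; it lies within that span. Turning to a further step of this class, to get the barrier in the SMD model of acetonitrile, take 0.8 kcal/mol off the one in the conductor-like model of acetonitrile; the margin on that is 0.6 kcal/mol, the farthest that the span runs from its median; the margin tells how well the one model's barrier can stand in for the other's, nothing on either model's accuracy; at 0.6 kcal/mol the margin is over half of the median's 0.8 kcal/mol: the rule says which way the barrier shifts rather than how far. With this step's own numbers the rule reads 15.0 kcal/mol less 0.8 kcal/mol, or 14.2 kcal/mol, while the SMD model of acetonitrile gives 14.4 kcal/mol, so that 0.2 kcal/mol lies between the two, inside the margin; the barrier in the conductor-like model of acetonitrile, left as it is, lies 0.6 kcal/mol from the value computed in the SMD model of acetonitrile.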